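Trifluoromethoxy member: `FC(F)(F)OC[C:3]1([Cl:1])[N:6]=[N:2]1>>FC(F)(F)OC[C:3][Cl:1].[N:6]#[N:2]`. Methyl member: `CC[C:3]1([Cl:1])[N:6]=[N:2]1>>CC[C:3][Cl:1].[N:6]#[N:2]`.

Taken from left to right as drawn, the one reaction is a loss of dinitrogen from a diazirine to a carbene and so is the other.

Same in both reactions: the left-hand side is a single molecule with a three-membered ring of one carbon and two nitrogens, and the two nitrogens share a double bond. Labels, also the same in both: the ring carbon is C3, the nitrogens are N2 and N6, and C3 carries the chlorine Cl1 and, outside the ring, a methylene carbon. The right-hand side is two separate molecules in each case. One is dinitrogen, N6 and N2 joined by a triple bond. The other is the open chain ending in C3, whose remaining neighbours are Cl1 and the methylene carbon. Gone on the right are C3-N6 and C3-N2, so the ring is open. New on the right is the third bond between N6 and N2. The one group that differs: the trifluoromethoxy member has a trifluoromethoxy group on the methylene carbon, attached through its oxygen, and the methyl member has a methyl group in that place. On each side of each reaction this group sits one atom away from C3, with the methylene carbon between them.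

A reaction energy is, for both members, the difference between the separate, relaxed molecules of the two sides, left-hand side subtracted from right-hand side; reaction energies are ranked with their signs, the more negative being the lower, and not ranked at 1.0 kcal/mol or less apart; the four reaction energies are electronic energies, computed for the gas phase; at neither level is a structure relaxed again: reactants and products stand as optimised at B3LYP-D3(BJ)/def2-SVP.

The trifluoromethoxy member's reaction energy at B3LYP/def2-SVP amounts to 8.8 kcal/mol, the methyl member's to 11.6 kcal/mol, so that the trifluoromethoxy member lies 2.8 kcal/mol lower.

For the reaction energy at B3LYP-D3(BJ)/def2-SVP the calculation returns 11.7 kcal/mol for the trifluoromethoxy member and 14.6 kcal/mol for the methyl member, so that the trifluoromethoxy member lies 2.9 kcal/mol lower.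

The methyl member's reaction energy less the trifluoromethoxy member's equals the energy of an exchange on paper, in which the methyl member's reaction runs forwards and the trifluoromethoxy member's backwards.

Putting B3LYP-D3(BJ)/def2-SVP in place of B3LYP/def2-SVP shifts the trifluoromethoxy member's reaction energy by +2.9 kcal/mol and the methyl member's by +3.0 kcal/mol; the difference was +2.8 kcal/mol and becomes +2.9 kcal/mol: a change of 0.1 kcal/mol.

For this class the count runs over 102 pairs, which draw on 78 reactions: 0.4 kcal/mol is the median size of a difference's change, 2.9 kcal/mol that of a reaction energy's shift; in eight pairs out of ten the change is 1.3 kcal/mol or less; a lower member is named at B3LYP/def2-SVP in 71 pairs; at B3LYP-D3(BJ)/def2-SVP that member stays lower in 55, gives way in 1, and the call is too close in 15; that count includes this pair.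

If the pair is a new one of this class, the difference at B3LYP-D3(BJ)/def2-SVP can be put equal to the one at B3LYP/def2-SVP, a rule that is off by 1.3 kcal/mol or less eight times out of ten; the lower member stays the lower in 55 of 71 pairs that can be ranked; the 0.4 kcal/mol of a difference compares with 2.9 kcal/mol for a reaction energy on its own: at least double; what is measured is the change of level, not the error of either level.

Carried over unchanged, this pair's difference would be off by 0.1 kcal/mol, within the 1.3 kcal/mol allowed; the ranking is the same both times: the trifluoromethoxy member lies lower at B3LYP/def2-SVP and at B3LYP-D3(BJ)/def2-SVP.

How often such an estimate holds was counted on some computed cases of the class; for further cases it may hold less often.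

The reaction energies are better taken from ωB97M-V/def2-TZVP, which on the same geometries gives +5.5 kcal/mol for the trifluoromethoxy member and +8.7 kcal/mol for the methyl member.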